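`CS/[CH:3]=[CH:9]/[CH:5]=[CH2:8].[CH2:2]=[CH2:7]`

On seeing the structures, the forecaster thought of a ring closure in which a four-carbon chain of alternating double bonds meets a two-carbon alkene. It reasoned that the two new carbon-carbon bonds would close in a single pass around six atoms. The open-chain molecule is drawn stretched out, and the forecaster assumed that the step would start from its folded form.

What do the drawn structures say by themselves? The chain runs C3, C9, C5, C8, and a methylthio group hangs on C3. The alkene is C2 joined to C7. In the product C8-C2 forms and C3-C7 forms, so a six-membered ring closes. C5-C9 rises to a double bond, while C8-C5 drops to a single bond, C9-C3 drops to a single bond and C2-C7 drops to a single bond.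

How high should the climb be? The forecaster reasoned that the plain alkene would bring no help of its own. It thought of the sulfur group as a weak pusher of electrons, one that should take a little off the barrier of the unsubstituted pair. It expected a small conformational cost to give some of that back.

Where should the two new bonds stand at the top of the climb? The forecaster argued that the sulfur group on C3 would leave the bond at that end the longer one. It expected the bond at the bare methylene end C8 to be the shorter of the two.

How far along should the saddle point lie? The forecaster judged that the reaction would release a great deal of energy. It expected new bonds still long and double bonds only partly rearranged, so that the saddle point should come early.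

Now to the calculation, and the names come before anything else: partner A is `[CH2:8]=[CH:5]/[CH:9]=[CH:3]/SC`, which bears C3, C5, C8 and C9, and partner B is `[CH2:2]=[CH2:7]`, which bears C2 and C7. As to the course of the reaction, the path has a single stage. The reacting atoms form a ring of six at the transition state, which is marked by a single imaginary frequency of 529i cm-1.

The bond at the methylene end is taken up now. The optimised saddle point has C8-C2 measuring 2.17 Å at the transition state. On this distance, the forecast of 2.20 Å for C8-C2 is 0.03 Å longer than the calculated value and counts as a hit. Once the ring is closed, the same contact appears as C8-C2 measuring 1.53 Å at the product end of the path.

Next comes the bond at the carbon that bears sulfur. The same structure shows C3-C7 measuring 2.32 Å at the transition state. The forecast of 2.35 Å for C3-C7 is 0.03 Å longer than the calculated value and counts as a hit. The path ends with C3-C7 measuring 1.54 Å at the product end of the path.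

What each partner pays to reach this geometry needs a convention for the energies: the level is ωB97M-V/def2-TZVP//B3LYP-D3(BJ)/def2-SVP in the gas phase and the energies are given in electronic energy, unless something else is named; a barrier is counted from the separated molecules. Bending the chain into shape costs an electronic distortion energy of partner A of 18.0 kcal/mol at B3LYP-D3(BJ)/def2-SVP in the gas phase. The alkene contributes an electronic distortion energy of partner B of 8.2 kcal/mol at B3LYP-D3(BJ)/def2-SVP in the gas phase. Against these stands an electronic interaction energy of -10.7 kcal/mol between the two distorted partners at the transition state at B3LYP-D3(BJ)/def2-SVP in the gas phase.

What height does the climb reach? At the level of the geometry the calculation finds a barrier of 15.4 kcal/mol in electronic energy above the separated molecules at B3LYP-D3(BJ)/def2-SVP in the gas phase. The energy from the larger basis is a barrier of 21.5 kcal/mol in electronic energy above the separated molecules at ωB97M-V/def2-TZVP//B3LYP-D3(BJ)/def2-SVP in the gas phase. For this height, the blind forecast of 21.0 kcal/mol for the barrier in electronic energy above the separated molecules at ωB97M-V/def2-TZVP//B3LYP-D3(BJ)/def2-SVP in the gas phase lies 0.5 kcal/mol under the calculated value and counts as a hit. Across the whole step the computed balance is a reaction energy of -46.7 kcal/mol in electronic energy between the separate, relaxed molecules of the two sides at ωB97M-V/def2-TZVP//B3LYP-D3(BJ)/def2-SVP in the gas phase.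

How much of the bonding has changed at the saddle point? A word on the measure is needed: bond orders are Wiberg bond orders in the IAO basis and charges are IAO charges, at B3LYP-D3(BJ)/def2-SVP. The new contacts carry a bond order of 0.40 for C8-C2 at the transition state and a bond order of 0.33 for C3-C7. Within the chain there are a bond order of 1.48 for C8-C5, a bond order of 1.39 for C5-C9 and a bond order of 1.46 for C9-C3. The alkene keeps a bond order of 1.55 for C2-C7. By this measure, the two forming bonds have made 36% of their change in bond order on average. Regarding the position of the saddle point on the path, the blind forecast that the transition state would be early holds: the saddle point is early.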